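Which groups sit at the reacting atoms? The step as drawn is `CC[S+:8]([CH2:9][CH3:6])[CH-:7]c1ccc(Cl)cc1>>[CH2:6]=[CH2:9].CC[S:8][CH2:7]c1ccc(Cl)cc1`. S8 carries a formal positive charge and three carbon groups: an unlabelled ethyl group, a second ethyl group made up of C9 and C6, and C7. C9 is the methylene carbon bonded to S8. C6 is the methyl carbon of that ethyl group, and H6 is one of its three hydrogens. C7 carries a formal negative charge, one hydrogen and a phenyl ring with a chlorine para to C7.

As drawn, from left to right, this step is an alpha',beta elimination of a free sulfonium ylide over five centres, the ylide carbon taking the beta hydrogen, giving an alkene and a sulfide.

Which bonds change between the named atoms? H6-C7 forms. H6-C6 breaks. C9-S8 breaks. C6-C9 rises to a double bond.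

What is new in the products? The new double bond makes ethene from C6 and C9, each now a methylene end. In the sulfide, S8 and C7 are both neutral, S8 bears two carbon groups, and C7 bears two hydrogens, one of them the former H6.

In this class one molecule passes through the saddle point; its barriers here are measured from the reactant at its lowest located minimum, at B3LYP-D3(BJ)/def2-SVP, gas phase, on that level's own geometries and harmonic frequencies.

Vibrations keep half a quantum each even at absolute zero: the zero-point energy; its change on the way to the saddle point goes into the barrier.

This step's barrier is 13.6 kcal/mol in electronic energy and 11.1 kcal/mol with zero-point energy: a correction of -2.5 kcal/mol.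

Four in five corrections among 62 counted steps of this class fall between -2.4 kcal/mol and -1.9 kcal/mol; the median is -2.2 kcal/mol; the step told here lies under that range.

Expect a further step's barrier with zero-point energy to be its electronic barrier less 2.2 kcal/mol, with a margin of 0.3 kcal/mol, as in at least four of five counted steps of the class.

For this step the median correction gives 11.4 kcal/mol, the computed barrier 11.1 kcal/mol: a gap of 0.3 kcal/mol, inside the margin; the margin is the longer of that range's two sides from the median, so a step beyond the end nearer the median can still lie inside it. On the same geometries the more reliable ωB97M-V/def2-TZVP gives this step an electronic barrier of 23.3 kcal/mol.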